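What can be trusted before any number arrives? The drawing: `[NH3:4].CC([Si](C)(C)C)=[C:5]=[O:6]>>C/C([Si](C)(C)C)=[C:5](\[NH3+:4])[O-:6]`. C5 is the middle atom of a cumulated chain: it is double-bonded to O6 on one side and, on the other, to a carbon that carries a methyl group and a trimethylsilyl group. N4 belongs to ammonia and brings three hydrogens and no carbon group of its own. On the right of the arrow N4-C5 forms and C5-O6 drops to a single bond. There N4 bears a formal positive charge and O6 a formal negative one. All three hydrogens stay on N4.

As drawn, from left to right, this step is a binding step of an addition of a nitrogen nucleophile to a heterocumulene (the nitrogen binds to the middle carbon and the zwitterion forms).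

What should these groups do to the energy? The forecaster reasoned that the silicon substituent would make this ketene less electrophilic than a simple alkyl ketene. It reasoned that the methyl group would add a little to that deactivation. The forecaster expected a barrier raised above that of an ordinary alkyl ketene by these effects. The product side should pull two ways. The forecaster argued that silicon would stabilise the carbanion-like end of the enolate somewhat. It judged that ammonia would leave the ammonium end poorly stabilised. The forecaster thought the continuum would help the charged product without making it clearly downhill. The forecaster expected the product to lie uphill of the complex.

Before any barrier can be quoted, its terms have to be fixed: unless something else is named, an energy here is an electronic energy at ωB97M-V/def2-TZVP on geometries from B3LYP-D3(BJ)/ma-def2-SVP (with p functions on hydrogen) in a conductor-like polarizable continuum model of tetrahydrofuran, and a barrier is counted from the complex of the two partners; the geometries were optimised in that medium too. How high is the saddle point above that zero? The calculation arrives at a barrier in electronic energy above the complex of the two partners at ωB97M-V/def2-TZVP//B3LYP-D3(BJ)/ma-def2-SVP (with p functions on hydrogen) in a conductor-like polarizable continuum model of tetrahydrofuran that comes to 8.1 kcal/mol. The blind forecast of 15.0 kcal/mol for the barrier in electronic energy above the complex of the two partners at ωB97M-V/def2-TZVP//B3LYP-D3(BJ)/ma-def2-SVP (with p functions on hydrogen) in a conductor-like polarizable continuum model of tetrahydrofuran was 6.9 kcal/mol too high.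

Is that one number the barrier, though? A bare electronic energy leaves out vibration, and the next thing to ask is what each added term does. Zero-point energy is the vibrational energy that a molecule keeps even in its lowest state. With that term included, the saddle point stands at a barrier in electronic energy with zero-point energy above the complex of the two partners at ωB97M-V/def2-TZVP//B3LYP-D3(BJ)/ma-def2-SVP (with p functions on hydrogen) in a conductor-like polarizable continuum model of tetrahydrofuran that comes to 9.4 kcal/mol. Heat terms are the next question, and for the enthalpy there is a barrier in enthalpy above the complex of the two partners at ωB97M-V/def2-TZVP//B3LYP-D3(BJ)/ma-def2-SVP (with p functions on hydrogen) in a conductor-like polarizable continuum model of tetrahydrofuran that comes to 7.9 kcal/mol.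

What happens in free energy? The harmonic treatment offers a barrier in free energy (harmonic, 1 atm) above the complex of the two partners at ωB97M-V/def2-TZVP//B3LYP-D3(BJ)/ma-def2-SVP (with p functions on hydrogen) in a conductor-like polarizable continuum model of tetrahydrofuran that comes to 13.1 kcal/mol. Does the handling of the low modes matter? Taken after Grimme, they bring a barrier in free energy (low modes after Grimme, 1 atm) above the complex of the two partners at ωB97M-V/def2-TZVP//B3LYP-D3(BJ)/ma-def2-SVP (with p functions on hydrogen) in a conductor-like polarizable continuum model of tetrahydrofuran that comes to 11.8 kcal/mol. The standard state is the last choice to ask about. Harmonic free energy at the molar state comes out as a barrier in free energy (harmonic, 1 M) above the complex of the two partners at ωB97M-V/def2-TZVP//B3LYP-D3(BJ)/ma-def2-SVP (with p functions on hydrogen) in a conductor-like polarizable continuum model of tetrahydrofuran that comes to 13.1 kcal/mol. With the low modes after Grimme, the molar figure is a barrier in free energy (low modes after Grimme, 1 M) above the complex of the two partners at ωB97M-V/def2-TZVP//B3LYP-D3(BJ)/ma-def2-SVP (with p functions on hydrogen) in a conductor-like polarizable continuum model of tetrahydrofuran that comes to 11.8 kcal/mol.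

Do these shifts look alike at the level used for the geometries? That level offers a second look. For the zero-point term, going from electronic energy to electronic energy with zero-point energy at B3LYP-D3(BJ)/ma-def2-SVP (with p functions on hydrogen) in a conductor-like polarizable continuum model of tetrahydrofuran raises the barrier, counted from the complex of the two partners, by 1.3 kcal/mol. For the harmonic free energy, going from electronic energy to free energy (harmonic, 1 atm) at B3LYP-D3(BJ)/ma-def2-SVP (with p functions on hydrogen) in a conductor-like polarizable continuum model of tetrahydrofuran raises the barrier, counted from the complex of the two partners, by 5.0 kcal/mol. For the low modes after Grimme, going from electronic energy to free energy (low modes after Grimme, 1 atm) at B3LYP-D3(BJ)/ma-def2-SVP (with p functions on hydrogen) in a conductor-like polarizable continuum model of tetrahydrofuran raises the barrier, counted from the complex of the two partners, by 3.7 kcal/mol.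

One question about the barrier remains: how much hangs on the method? The geometries can stay fixed while only the energy is evaluated anew. With the saddle point and the minima on both sides kept as optimised at B3LYP-D3(BJ)/ma-def2-SVP (with p functions on hydrogen), the barrier in electronic energy above the complex of the two partners in a conductor-like polarizable continuum model of tetrahydrofuran comes to 6.2 kcal/mol at B3LYP-D3(BJ)/ma-def2-SVP (with p functions on hydrogen), 8.0 kcal/mol at B3LYP-D3(BJ)/def2-TZVP, 6.8 kcal/mol at PBE0-D3(BJ)/def2-TZVP, 8.8 kcal/mol at ωB97X-D/def2-TZVP and 8.1 kcal/mol at ωB97M-V/def2-TZVP.

And where does the step lead? The path ends with a reaction energy in electronic energy between the minima at the two ends of the path at ωB97M-V/def2-TZVP//B3LYP-D3(BJ)/ma-def2-SVP (with p functions on hydrogen) in a conductor-like polarizable continuum model of tetrahydrofuran that comes to 5.3 kcal/mol. The geometry's own level reports a reaction energy in electronic energy between the minima at the two ends of the path at B3LYP-D3(BJ)/ma-def2-SVP (with p functions on hydrogen) in a conductor-like polarizable continuum model of tetrahydrofuran that comes to 3.3 kcal/mol. The blind forecast of 3.0 kcal/mol for the reaction energy in electronic energy between the minima at the two ends of the path at ωB97M-V/def2-TZVP//B3LYP-D3(BJ)/ma-def2-SVP (with p functions on hydrogen) in a conductor-like polarizable continuum model of tetrahydrofuran was 2.3 kcal/mol too low.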